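The bonds to be made and broken go by the atom labels of `C[C:4](=[O:7])[C@H:3](C#N)[CH3:8]>>C/[C:4]([O:7][CH3:8])=[CH:3]\C#N`. The class of this step gathers steps that start from one molecule, drawn from two public data sets and recomputed at one level, in each of which, as here, a carbon-oxygen bond forms, a carbon-carbon bond breaks, a carbon-carbon single bond becomes a double bond and a carbon-oxygen double bond becomes a single bond. Of a structure only the changing bonds, and which of them have an atom in common, decide on membership; 10 non-hydrogen atoms is the largest member's size.

One bond forms here, C8-O7, and one breaks, C8-C3. The reactant is a small open-chain keto nitrile. C3 is its one stereocentre, as drawn, and carries four different groups: a hydrogen, the cyano group, the methyl carbon C8 and the carbonyl carbon C4. C4 carries a methyl group of its own beside its double bond to O7. O7 is a plain carbonyl oxygen, with C4 as its only partner in the reactant. At the saddle point, the reacting atoms C8, O7, C4 and C3 form a ring of four atoms. C3-C4 rises to a double bond and C4-O7 drops to a single bond. The product is a methyl enol ether: O7 now bears the methyl group C8 and links it to C4, C4 bears its own methyl group and the new double bond to C3, and C3 bears the hydrogen and the cyano group, its stereocentre gone. As drawn, the methoxy group and the cyano group stand on opposite sides of that double bond.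

Measured from the minimum at the reactant end of the path, the two barriers share one level, B3LYP-D3(BJ)/def2-SVP in the gas phase, which also gave geometries and harmonic frequencies; in this class one molecule passes through the saddle point. A barrier with zero-point energy is the electronic barrier plus the change in the energy that vibrations retain at absolute zero. This step's barrier: 84.3 kcal/mol in electronic energy, 81.3 kcal/mol with zero-point energy; the correction is -3.0 kcal/mol. 244 of this class's steps give a median correction of -2.4 kcal/mol; their middle four fifths span -3.3 kcal/mol to -1.3 kcal/mol; the step told here lies inside that range. On a further step of the class take 2.4 kcal/mol off the electronic barrier and keep a margin of 1.1 kcal/mol: that held in at least four of five counted steps. For this step the median correction gives 81.9 kcal/mol, the computed barrier 81.3 kcal/mol: a gap of 0.6 kcal/mol, inside the margin.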